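`CC(=O)[C:1]#[N+:3][N-:8]C.C[C:2]#[C:4]C=O`

Two bonds have to be made in this case, C1-C2 and N8-C4, and no bond is drawn as broken outright: `CC(=O)[C:1]#[N+:3][N-:8]C.C[C:2]#[C:4]C=O>>CC(=O)[c:1]1[n:3][n:8](C)[c:4](C=O)[c:2]1C`. The step drawn here, read from left to right, is a 1,3-dipolar cycloaddition of a nitrile imine to an alkyne.

On the left, C1 carries the acetyl group and is joined to N3 by a triple bond. N3 bears a formal positive charge, and its neighbour N8, which carries a methyl group, bears a formal negative charge. The second partner has its own triple bond between C2 and C4, with a methyl group on C2 and an aldehyde group on C4. Read across the arrow, C1 becomes attached to C2 and N8 to C4, so the chain C1, N3, N8 meets the pair C2, C4 at both of its ends. The product as drawn carries no formal charges. Its ring has five members, two of them adjacent nitrogens. C1-N3 and C2-C4, drawn as triple bonds on the left, are both ring bonds on the right.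

The drawing leaves two matters open: where on the path the transition state lies, and how the two new bonds share out their change in time. Both call for the computed path, and with it a convention: unless something else is named, an energy here is an electronic energy at B3LYP-D3(BJ)/def2-SVP in the gas phase and a barrier is counted from the complex of the two partners. For the changing bonds, the bond orders are of Wiberg's kind, in the IAO basis.

Where does the transition state lie along the path? 18% of the stretch of the path in which the bonds change lies before the transition state. The contacts to inspect are C1 to C2 and N8 to C4: once 18% of the stretch of the path in which the bonds change lies behind, the electronic energy at B3LYP-D3(BJ)/def2-SVP in the gas phase has come to 8.7 kcal/mol above the complex of the two partners; C1-C2 measures 2.21 Å (bond order 0.27), N8-C4 measures 2.59 Å (0.12).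

How high does the transition state stand? The computed climb comes out as a barrier of 8.7 kcal/mol above the complex of the two partners, in electronic energy at B3LYP-D3(BJ)/def2-SVP in the gas phase. Beside it stands a barrier of 9.8 kcal/mol above the complex of the two partners, in electronic energy at ωB97M-V/def2-TZVP//B3LYP-D3(BJ)/def2-SVP in the gas phase.

Do C1-C2 and N8-C4 change together, or one after the other? Along the path C1-C2 changes before N8-C4. C1-C2 is half changed at 37% of the stretch of the path in which the bonds change, and N8-C4 is half changed at 66% of that stretch. Along the path the bonds change in one stage.

Then return to the pairs C1, C2 and N8, C4: once 98% of the stretch of the path in which the bonds change lies behind, the electronic energy at B3LYP-D3(BJ)/def2-SVP in the gas phase has come to 72.9 kcal/mol below the complex of the two partners; C1-C2 measures 1.45 Å (bond order 1.21), N8-C4 measures 1.48 Å (1.11). From the point at 98% of that stretch the energy has 35.0 kcal/mol yet to fall to the minimum at the product end of the path. The calculation gives a -107.9 kcal/mol reaction energy between the minima at the two ends of the path, in electronic energy at B3LYP-D3(BJ)/def2-SVP in the gas phase.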